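Student: If the methyl group on the alkyne is swapped for a chlorine atom, what happens to its reaction with the nitrone?

Tutor: Start with the drawings. The nitrone `[CH2:7]=[N+:2]([O-:8])C(C)(C)C` has a tert-butyl group on N2, a methylene end at C7 and the oxygen O8. The alkyne partner is `[CH:6]#[C:9]C` in the methyl member and `[CH:6]#[C:9]Cl` in the chloro member. Its terminal carbon C6 bears a hydrogen, and C9 bears the group that varies. In both members C7-C9 forms and O8-C6 forms, and N2, C7, C9, C6 and O8 end up in a ring of five atoms. The methyl or chloro group therefore sits directly on a reacting atom, C9, which gains a new bond to C7. Everything else in the two pairs of molecules is identical.

Two questions are open now. How high is the barrier with each group? And what does the swap do at the transition state, both at the new bond on C9 and at the new bond on C6?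

For the energies, what follows is electronic energy at ωB97M-V/def2-TZVP on geometries from B3LYP-D3(BJ)/def2-SVP in the gas phase wherever nothing else is named, with each barrier counted from the separated molecules. Going from the methyl member to the chloro member lowers the barrier in electronic energy above the separated molecules at ωB97M-V/def2-TZVP//B3LYP-D3(BJ)/def2-SVP in the gas phase by 3.1 kcal/mol, from 16.2 kcal/mol to 13.1 kcal/mol.

Now to the transition states. For the progress of the bonds, by bond order is meant the Wiberg bond order in the IAO basis, at B3LYP-D3(BJ)/def2-SVP. The calculation places C7-C9 at 2.16 Å and O8-C6 at 2.10 Å at the transition state of the methyl member, and C7-C9 at 2.17 Å and O8-C6 at 2.17 Å at the transition state of the chloro member.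

The bond on the changed atom is C7-C9. How does it compare across the pair, and how evenly do the two new bonds develop? In the optimised structures, the two members are about the same in the C7-C9 distance, the mean share of their change in bond order that the two forming bonds have made and the synchronicity, all at the transition state. As for the place of the saddle point along the path, the transition state is early in both members.

The other new bond is O8-C6, one atom along from the group, and for this bond O8-C6 at the transition state of the methyl member, 2.10 Å, is shorter than that bond at the transition state of the chloro member, 2.17 Å.

Where does the step end? The reaction energy in electronic energy between the separate, relaxed molecules of the two sides at ωB97M-V/def2-TZVP//B3LYP-D3(BJ)/def2-SVP in the gas phase for the chloro member, -54.1 kcal/mol, is lower than that for the methyl member, -47.1 kcal/mol.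

And the barrier and the O8-C6 distance at the transition state?

In this pair the lower barrier in electronic energy above the separated molecules at ωB97M-V/def2-TZVP//B3LYP-D3(BJ)/def2-SVP in the gas phase goes with the longer O8-C6 distance at the transition state.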